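The bonds to make and break are read off this drawing: `CC(C)/[CH:6]=[S+:3]/[O-:7].C/[CH:5]=[CH:9]\C(F)(F)F>>CC(C)[C@H:6]1[S:3][O:7][C@H:9](C(F)(F)F)[C@@H:5]1C`. The step drawn here, read from left to right, is a 1,3-dipolar cycloaddition of a sulfine (a thiocarbonyl oxide) to an alkene. Take the bonds that must be made. C6-C5 joins the carbon of the sulfine to the end of the alkene that bears the methyl group, and O7-C9 joins the sulfine oxygen to the end of the alkene that bears the trifluoromethyl group. Nothing is cut outright. C6-S3 drops to a single bond, and C5-C9 drops to a single bond. S3-O7 is drawn as a single line on both sides of the arrow.

Now the two partners. In the sulfine, C6 carries one hydrogen and an isopropyl group and is double-bonded to S3. S3 carries a formal positive charge, and its other neighbour, O7, carries a formal negative charge. The isopropyl group and O7 are drawn on opposite sides of the C6-S3 double bond. In the alkene, each end has one hydrogen: C5 bears the methyl group and C9 bears the trifluoromethyl group. These two groups are drawn on the same side of the C5-C9 double bond. The isopropyl, methyl and trifluoromethyl groups keep all their own bonds. At the saddle point the reacting atoms form a ring of five atoms, and the shape is exo.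

What is new in the product is a saturated five-membered ring of one sulfur, one oxygen and three carbons, with sulfur and oxygen side by side. It carries no formal charges. C9 now bears O7 as well as its trifluoromethyl group, C6 and C5 are bonded to each other, and each of these three ring carbons is a stereocentre with one hydrogen. Counted from the separated molecules: electronic energies, gas phase, geometries from B3LYP-D3(BJ)/def2-SVP throughout. This step's barrier reads 19.5 kcal/mol at B3LYP/def2-SVP and 9.4 kcal/mol at B3LYP-D3(BJ)/def2-SVP, a move by -10.1 kcal/mol. That move has a median of -10.3 kcal/mol in its class (423 steps computed alike) and runs from -12.4 kcal/mol to -8.1 kcal/mol in eight of ten: this step lies inside that span. The barrier at B3LYP/def2-SVP with the class's median added came within 2.2 kcal/mol of the barrier at B3LYP-D3(BJ)/def2-SVP in eight of ten or more of these steps: allow for as much on a next step of the class. This step's own sum, 9.2 kcal/mol, misses its barrier at B3LYP-D3(BJ)/def2-SVP by 0.2 kcal/mol: within the allowance. A basis as small as def2-SVP describes oxidised sulfur poorly. B3LYP-D3(BJ)/def2-SVP puts this step's barrier too low: on the same geometries ωB97M-V/def2-TZVP gives 21.8 kcal/mol.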